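The question is how far along its path the saddle point of the step `CCC(C)(C)[C:5]#[CH:2].C[BH:6]C>>CCC(C)(C)[C:5](=[CH2:2])[B:6](C)C` lies, and where that places the step among its like.

The bonds to be made are C5-B6 and C2-H6, and the bond to be broken is B6-H6. Two bonds form and one breaks, and these three bonds involve four atoms: C5, C2, B6 and H6. As drawn, from left to right, this step is a hydroboration of an alkyne by a free monomeric borane, boron and hydrogen adding to one side over four centres.

The alkyne is `[CH:2]#[C:5]C(C)(C)CC`. Its triple bond joins C5 and C2 and stands at the end of the carbon chain. C2 is the terminal carbon and carries one hydrogen. C5 carries no hydrogen; its other neighbour is a quaternary carbon, and that carbon bears two methyl groups and one ethyl group. The borane is `C[BH:6]C`, drawn as a monomer. B6 has three neighbours: two methyl groups and H6, the one hydrogen on boron.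

Now follow the atoms through the step. B6 goes to C5, the alkyne carbon that bears the quaternary carbon. H6 goes to C2, the terminal carbon, and leaves B6 in the same step. C2 then carries two hydrogens, the former H6 and its own, and stands as a methylene end. B6 holds on to both methyl groups and has C5 as its third neighbour in the place of H6. C5-C2 is drawn as a triple bond in the alkyne and as a double bond in the product `C=C(B(C)C)C(C)(C)CC`.

In that product, C5 has three neighbours as drawn: C2 through the double bond, B6 with its two methyl groups, and the quaternary carbon with its two methyl groups and its ethyl group. The product is an alkene with boron on its inner carbon, C5, and with the methylene end at C2. The ethyl group and the four methyl groups stay as they are drawn in the reactants, each on the atom that bore it at the start.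

A bond's progress is the share made of its change in Wiberg bond order from end to end of the path; the energies, electronic, in the gas phase, at B3LYP-D3(BJ)/def2-SVP, count from the complex of the two partners. 7.0 kcal/mol is the barrier, -42.7 kcal/mol the reaction energy. The saddle point has C5-B6 at 1.92 Å (bond order 0.43), C2-H6 at 1.97 Å (bond order 0.07) and B6-H6 at 1.23 Å (bond order 0.82). There the three forming and breaking bonds have come 21% of their way on the mean; in its class, 92 steps computed alike, the median is 28% and eight of ten lie between 21% and 34%: this step lies at the lower edge of that span, within a point of its end. Of these steps the half with a reaction energy of -48.9 kcal/mol or under has its saddle points at a median of 26%, the other half at 29%: 3 points apart, the more downhill half the less far along, but step by step the tie is weak (a correlation of +0.27 between reaction energy and progress; under +0.50): in this class the two halves do not part clearly; this step is of the less downhill half. Three classes, computed alike and ordered by their median reaction energies, each with that median and, behind it, the median of how far the bonds have come at its saddle points: this step's own class, 92 steps: -48.9 kcal/mol, 28%; 205 steps of the kind a concerted [3,3] rearrangement of an O-allylic thiono compound to the S-allylic thiolo compound: -11.7 kcal/mol, 42%; 189 steps of the kind a loss of dihydrogen from a five-membered ring (a 1,4-elimination across the ring): +10.5 kcal/mol, 47%. On a next step of this step's class allow for 7 points to either side of the class's median: eight of ten or more of its steps lie within that.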